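The question is how high the barrier of the step `C[C:4]1(C)[O:6][CH:1]=[C:2]1c1ccoc1>>C[C:4](C)=[C:2](c1ccoc1)[CH:1]=[O:6]` stands, and whether one number can answer it. O6-C4 has to break, and no new bond forms between atoms that are unbonded in the reactant. In the same step, O6-C1 rises to a double bond and C2-C4 rises to a double bond, while C1-C2 drops to a single bond. The reactant, `C[C:4]1(C)[O:6][CH:1]=[C:2]1c1ccoc1`, is a four-membered ring with one oxygen atom in it. C4 carries the two methyl groups, C2 the furan ring, and C1 a single hydrogen. As drawn, from left to right, this step is a four-electron ring opening of a 2H-oxete.

Two questions stay open. How high does the saddle point stand above the reactant? And what becomes of that height when the same structures go to other levels of theory? To answer them a convention is needed: energies are given in electronic energy at ωB97M-V/def2-TZVP//B3LYP-D3(BJ)/def2-SVP in the gas phase, unless something else is named, and a barrier is counted from the reactant at its lowest located minimum. This saddle point comes out with a 28.6 kcal/mol barrier in electronic energy above the reactant at its lowest located minimum at ωB97M-V/def2-TZVP//B3LYP-D3(BJ)/def2-SVP in the gas phase.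

The same saddle point can carry several numbers, all of them correct. The geometries can stay as they are while the energy is evaluated anew. Side by side, with the saddle point and the minima on both sides kept as optimised at B3LYP-D3(BJ)/def2-SVP, the barrier in electronic energy above the reactant at its lowest located minimum in the gas phase comes to 25.1 kcal/mol at B3LYP-D3(BJ)/def2-SVP, 23.3 kcal/mol at B3LYP-D3(BJ)/def2-TZVP, 31.0 kcal/mol at M06-2X/6-311+G(d,p), 32.4 kcal/mol at M06-2X/6-31G(d) and 28.6 kcal/mol at ωB97M-V/def2-TZVP. Each of these levels can also be set against the level that supplied the geometries. Set against B3LYP-D3(BJ)/def2-SVP, B3LYP-D3(BJ)/def2-TZVP//B3LYP-D3(BJ)/def2-SVP lowers the barrier, counted from the reactant at its lowest located minimum, by 1.8 kcal/mol, both in electronic energy in the gas phase. Next, set against B3LYP-D3(BJ)/def2-SVP, M06-2X/6-311+G(d,p)//B3LYP-D3(BJ)/def2-SVP raises the barrier, counted from the reactant at its lowest located minimum, by 5.9 kcal/mol, both in electronic energy in the gas phase. In the same comparison, set against B3LYP-D3(BJ)/def2-SVP, M06-2X/6-31G(d)//B3LYP-D3(BJ)/def2-SVP raises the barrier, counted from the reactant at its lowest located minimum, by 7.3 kcal/mol, both in electronic energy in the gas phase.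

What remains is where the step leads. The path ends at `C[C:4](C)=[C:2]([CH:1]=[O:6])c1ccoc1`, a chain of O6, C1, C2 and C4 in which O6 is bonded to C1 alone and C2 still carries the furan ring. The step has a -19.7 kcal/mol reaction energy in electronic energy between the minima at the two ends of the path at B3LYP-D3(BJ)/def2-SVP in the gas phase. The calculation finds a -16.7 kcal/mol reaction energy in electronic energy between the minima at the two ends of the path at ωB97M-V/def2-TZVP//B3LYP-D3(BJ)/def2-SVP in the gas phase.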